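Before any calculation, only the drawing can be trusted. In `O=Cc1ccc([C:4]#[N+:8][S-:3])cc1` the reacting chain runs from C4 through N8 to S3. C4 carries a benzene ring bearing an aldehyde group, N8 has the formal positive charge and S3 the formal negative one. In `Cl[C:6]#[CH:9]` a triple bond joins C6, which bears the chlorine, to C9, which bears a hydrogen. Each product as drawn holds a five-membered ring of sulfur, nitrogen and three carbons.

The two partners can meet in two orientations. The reaction `O=Cc1ccc([C:4]#[N+:8][S-:3])cc1.Cl[C:6]#[CH:9]>>O=Cc1ccc(-[c:4]2[n:8][s:3][c:6](Cl)[cH:9]2)cc1` forms C4-C9 and S3-C6. This is the substituted carbon at sulfur path, with the chlorine-bearing carbon joined to S3. The reaction `O=Cc1ccc([C:4]#[N+:8][S-:3])cc1.Cl[C:6]#[CH:9]>>O=Cc1ccc(-[c:4]2[n:8][s:3][cH:9][c:6]2Cl)cc1` forms C4-C6 and S3-C9. This is the substituted carbon at carbon path, with the chlorine-bearing carbon joined to C4.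

The drawings leave the real questions open. What do the two transition states look like? How high is each barrier? Does anything tell the two paths apart?

Take the substituted carbon at sulfur path. What are the distances across the two forming bonds? The optimised structure has lengths of 2.31 Å for C4-C9 and 2.78 Å for S3-C6 at the transition state of the substituted carbon at sulfur path. A distance speaks of position, and bonding needs its own measure. The bond orders are of Wiberg's kind, in the IAO basis, at B3LYP-D3(BJ)/def2-SVP. On that measure, C4-C9 has covered 18% of the way to its product bond order at the transition state of the substituted carbon at sulfur path, and S3-C6 has covered 17% of the way to its product bond order.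

The same two questions go to the substituted carbon at carbon path. Its optimised saddle point has lengths of 2.38 Å for C4-C6 and 2.67 Å for S3-C9 at the transition state of the substituted carbon at carbon path. In the calculation, C4-C6 has covered 17% of the way to its product bond order, and S3-C9 has covered 21% of the way to its product bond order.

Geometry leaves the energy open, and the height of each barrier has to be known next. Unless something else is named, an energy here is an electronic energy at ωB97M-V/def2-TZVP on geometries from B3LYP-D3(BJ)/def2-SVP in the gas phase, and a barrier is counted from the separated molecules. Computed on that footing, the barrier in electronic energy above the separated molecules at ωB97M-V/def2-TZVP//B3LYP-D3(BJ)/def2-SVP in the gas phase on the substituted carbon at sulfur path, 12.3 kcal/mol, and that on the substituted carbon at carbon path, 12.0 kcal/mol, are about the same. How wide is the gap between them? The barrier in electronic energy above the separated molecules at ωB97M-V/def2-TZVP//B3LYP-D3(BJ)/def2-SVP in the gas phase of the substituted carbon at carbon path and that of the substituted carbon at sulfur path lie 0.3 kcal/mol apart, which counts as about the same. Does that gap allow a verdict? The substituted carbon at carbon path and the substituted carbon at sulfur path lie too close to name a winner.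

What, then, sets the two transition states apart? A sceptic starts with the timing: does one new bond run in front of its partner on either path? C4-C9 and S3-C6 are about equally far along at the transition state of the substituted carbon at sulfur path, and S3-C9 and C4-C6 are about equally far along at the transition state of the substituted carbon at carbon path. Where do the transition states sit between the two ends of their paths? The transition state is early in both paths.

The far end of each path still needs checking. What do the two product sides come to? The reaction energy in electronic energy between the separate, relaxed molecules of the two sides at ωB97M-V/def2-TZVP//B3LYP-D3(BJ)/def2-SVP in the gas phase on the substituted carbon at sulfur path, -92.0 kcal/mol, and that on the substituted carbon at carbon path, -91.8 kcal/mol, are about the same.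

One question remains. Do the barriers part when the energies come from the geometry calculation itself? The barrier in electronic energy above the separated molecules at B3LYP-D3(BJ)/def2-SVP in the gas phase on the substituted carbon at sulfur path, 8.6 kcal/mol, and that on the substituted carbon at carbon path, 8.6 kcal/mol, are about the same.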